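In `[H]/[N:6]=[C:3](\O)[C:8](=C)[C:7](=O)[NH2:5]>>C=[C:8]=[C:3](O)[NH2:6].O=[C:7]=[NH:5]`, N6-H5 forms. N5-H5 breaks, and C7-C8 breaks. In this step, as in every member of its class, a hydrogen-nitrogen bond forms, a carbon-carbon bond breaks, a hydrogen-nitrogen bond breaks, a carbon-carbon single bond becomes a double bond, a carbon-nitrogen single bond becomes a double bond and a carbon-nitrogen double bond becomes a single bond; the members are steps that start from one molecule, all from a public data set and recomputed here. For the class it counts which bonds change and which of them share an atom, nothing else in the molecule; no member has more than 10 non-hydrogen atoms.

The starting material is one open-chain molecule built around C8, a carbon that carries a methylene end by a double bond and is joined by single bonds to C3 and C7. C7 is the carbon of a primary amide: it has a double bond to oxygen and a single bond to N5, and N5 bears two hydrogens, one of them H5. C3 carries a hydroxyl group and a double bond to N6, and N6 bears one hydrogen. At the saddle point H5, N5, C7, C8, C3 and N6 form a ring of six atoms. Loss of C7-C8 cuts the molecule in two. One fragment is isocyanic acid: C7-N5 rises to a double bond, and C7 now has two double bonds, to oxygen and to N5. The other fragment is an allene: C3-C8 rises to a double bond and C3-N6 drops to a single bond, which leaves C3 with a hydroxyl group and an amino group made up of N6 and the former H5.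

The geometries come from B3LYP-D3(BJ)/def2-SVP; the barriers, electronic energies in the gas phase, count from the minimum at the reactant end of the path. 48.7 kcal/mol at B3LYP/def2-SVP, 49.2 kcal/mol at B3LYP-D3(BJ)/def2-SVP: this step's barrier moves by +0.5 kcal/mol between the two. Among the 46 steps of its class computed alike the median move is -0.7 kcal/mol; between -1.4 kcal/mol and -0.2 kcal/mol lie eight of ten: this step lies over the upper end of that span. To estimate the barrier at B3LYP-D3(BJ)/def2-SVP of a next step computed alike, take its barrier at B3LYP/def2-SVP, add the median of the class and keep 0.7 kcal/mol as allowance; eight of ten or more of the counted steps lay inside. With nothing added this step's barriers at B3LYP/def2-SVP and at B3LYP-D3(BJ)/def2-SVP lie 0.5 kcal/mol apart; with the median added the sum reads 48.0 kcal/mol and misses by 1.2 kcal/mol: outside the allowance; here the barrier at B3LYP/def2-SVP taken as it is lies nearer than the sum. This step belongs to the 46 steps counted.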